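A forecaster of this step could see the drawn structures and the list of bonds that change; it could see no number of the calculation. The reaction as drawn is `[O:4]=[CH:8][C@@H]([C@@H](CC)C)C.C1C[N:2]([C:3]2=[CH:5]COCC2)[C@H]([C:6]([OH:1])=O)C1>>C1C/[N+:2](=[C:3]2\[C@H:5]([C@@H:8]([C@H](C)[C@H](C)CC)[OH:4])COCC2)[C@H]([C:6](=O)[O-:1])C1`. As drawn, the step is an addition of a proline enamine to an aldehyde. The substrate `C[C@@H]([CH:8]=[O:4])[C@H](C)CC` carries an aldehyde group made of C8 and O4. In the pyranone proline enamine `[CH:5]1COCC[C:3]=1[N:2]1CCC[C@H]1[C:6]([OH:1])=O`, N2 belongs to the proline ring and is bonded to C3, and C3 is joined to C5 by a double bond. That carbon-carbon double bond lies in a ring that also holds an ether oxygen, and the carboxylic acid group of the proline unit bears H1 on O1. Two bonds form, C8-C5 and O4-H1, and H1-O1 breaks. C3-C5 becomes a single bond, N2-C3 becomes a double bond and C8-O4 becomes a single bond. In the product, C8 bears a hydroxyl group made of O4 and the former H1, N2 carries a positive formal charge and O1 a negative one.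

The forecaster pictured the attack of C5 on C8 and the transfer of H1 from O1 to O4 as one cyclic event. It reasoned that a separated charge pair would be costly, so the proton should neutralize the growing negative charge on O4. The forecaster argued that the barrier would be much higher without this transfer. It expected the acid to hold the aldehyde oxygen in the reactants, so that the alignment would be partly prepared. The forecaster reasoned that this stabilization must be distorted on the climb. The ring ether oxygen should make the enamine somewhat less nucleophilic, and the branched alkyl group on the aldehyde should hinder the attack at C8. The forecaster concluded that both effects would raise the barrier a little. It expected a fairly short C8-C5 distance at the saddle point because product character should develop substantially there. The forecaster expected the proton to be largely delivered at the transition state and O4-H1 to be somewhat stretched relative to a finished hydroxyl bond.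

Structures and energies rest on a neural network potential, OrbMol v2. Barriers start from the complex of both partners, as gas-phase electronic energy, unless noted. How high is the climb? This step has a barrier that comes to 19.0 kcal/mol. The blind forecast of 13.0 kcal/mol for the barrier came out 6.0 kcal/mol too low. Next comes a 4.7 kcal/mol reaction energy between the minima at either end. One starting conformer underlies the barrier.

The geometry and bonding of the saddle point come next. The Wiberg bond orders stem from GFN2-xTB. The enamine unit shows a C3-C5 bond order of 1.29 at the saddle point and an N2-C3 bond order of 1.41. The aldehyde unit has a C8-O4 bond order of 1.37, and the carboxyl group has an O1-C6 bond order of 1.28.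

The new carbon-carbon bond comes to a C8-C5 distance of 1.94 Å at the transition state. The forecast of 1.95 Å for C8-C5 turned out 0.01 Å too long. The same saddle point carries a C8-C5 bond order of 0.48, and the product has C8-C5 of length 1.58 Å in the path's last minimum.

What of the hydrogen H1? The reactants have H1-O1 at 0.98 Å at the reactant end of the path. The saddle point shows H1-O1 at 1.09 Å at the saddle point and an H1-O1 bond order of 0.56. On the side of O4, the product has an O4-H1 separation of 0.99 Å at the end of the path, and the saddle point has an O4-H1 bond order of 0.26 at the transition state. The distance from the aldehyde oxygen to the hydrogen comes to an O4-H1 distance of 1.35 Å in the transition structure. The forecast of 1.20 Å for O4-H1 turned out 0.15 Å too short. Delivery of the proton is thus less advanced at the transition state than the forecaster expected, with H1 still closer to O1 than to O4. The potential imitates ωB97M-V with def2-TZVPD. A correction fitted to DFT on similar steps lowered the energy of the saddle point by three tenths of a kcal/mol.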